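Can you walk me through what this step does and how high its barrier is: `C[C@:6]1(C2OCCO2)[CH2:7][C:9](=O)[O:4]1>>C[C:6](C1OCCO1)=[CH2:7].O=[C:9]=[O:4]`?

Start with the bonds. Two bonds have to break, C7-C9 and C6-O4. Two others change in order: C7-C6 rises to a double bond, and O4-C9 rises to a double bond. That is the whole list, and no pair of atoms acquires a bond that it lacked in the reactant.

Now look at where those atoms sit. The reactant `C[C@:6]1(C2OCCO2)[CH2:7][C:9](=O)[O:4]1` holds a four-membered ring. Walk round it and you pass C6, C7, C9 and O4, then come back to C6. Each of the four ring bonds appears on the list of changes.

C6 is the substituted corner: it bears a methyl group and a five-membered ring with two oxygens, and it is the stereocentre as drawn. C7 is a plain methylene carbon between C6 and C9. C9 bears a carbonyl oxygen outside the ring, and O4 links C9 back to C6.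

Now cut the two bonds in your head. Removing C7-C9 and C6-O4 leaves two fragments. One holds C6 and C7, with the methyl group and the five-membered ring still on C6. The other holds C9, O4 and the carbonyl oxygen. Each atom at a cut has lost a bond, and the neighbour left to it makes that up: C6 and C7 share a double bond, and so do C9 and O4.

The fragment with C6 is the alkene `[CH2:7]=[C:6](C)C1OCCO1`, with C7 as its methylene end, and C6 is a stereocentre no longer. The other fragment is carbon dioxide, `O=[C:9]=[O:4]`, in which C9 holds two double bonds. The five-membered ring and the methyl group come through unchanged, and none of the three structures carries a formal charge.

All four changes belong to the same step, which passes one saddle point between the reactant and the two products. How high is that saddle point?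

Energies are electronic, at B3LYP-D3(BJ)/def2-SVP; the barrier is counted from the minimum at the reactant end of the path; each number in a solvent rests on single points at the gas-phase geometries and is set against the gas phase; 0.5 kcal/mol or less counts as about the same. The calculation gives this step a barrier of 34.8 kcal/mol in the gas phase. Acetonitrile lowers the barrier by 2.4 kcal/mol in the conductor-like model and lowers it by 2.2 kcal/mol in SMD. Toluene lowers the barrier by 1.2 kcal/mol in the conductor-like model and lowers it by 0.8 kcal/mol in SMD. Acetonitrile leaves the barrier 1.2 kcal/mol below where toluene leaves it, both in the conductor-like model. By charge is meant the IAO charge. The labelled atoms are the four ring atoms C6, C7, C9 and O4 as drawn, and at them C7-C9 and C6-O4 break while C7-C6 and O4-C9 each rise to a double bond. At the transition state the labelled atoms bear 0.28 e more charge, signs aside, than at the reactant end of the path. In every 100 steps computed alike whose labelled atoms bear over 0.10 e more charge, signs aside, at the transition state, acetonitrile in the conductor-like model lowers the barrier in 71, raises it in 9 and leaves it about the same in 20: this step belongs to the 71 with the lower barrier; in SMD acetonitrile lowers this step's barrier.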